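Look at the drawn structures before anything else. Here is the alkene, `O=C/[CH:8]=[CH:2]/Cl`: C8 carries the aldehyde group and C2 carries the chlorine. Its partner is a peroxy acid, and you meet two of them: `FC(F)(F)[C:7](=[O:5])[O:10][OH:9]` with a trifluoromethyl group on C7, and `C[C:7](=[O:5])[O:10][OH:9]` with a methyl group on C7. That group is the one change. Where does it sit? C7 also holds O5 and O10, and O10 is joined to O9, which bears H9. The varied group itself gains and loses no bond, and C7 stands between it and O5 or O10.

What has to happen? Here is the trifluoromethyl reaction as drawn: `O=C/[CH:8]=[CH:2]/Cl.FC(F)(F)[C:7](=[O:5])[O:10][OH:9]>>O=C[C@H:8]1[C@H:2](Cl)[O:9]1.FC(F)(F)[C:7]([OH:5])=[O:10]`. C8-O9 and C2-O9 form, closing the ring of the product. O9-O10 breaks, O9-H9 breaks, and H9-O5 forms. The methyl reaction changes the same bonds.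

What would a forecaster make of these structures alone? The forecaster reasoned that the aldehyde group would hold the alkene back and that the oxygen transfer would be very sensitive to the electrophilicity of the peroxide. It reasoned that a trifluoromethyl group on C7 would pull electron density from the peroxide linkage and would stabilise the departing acid. A methyl group should do the opposite. The forecaster expected the trifluoromethyl member to have the lower barrier, and it guessed a value for the gap.

The level is ωB97M-V/def2-TZVP//B3LYP-D3(BJ)/def2-SVP in the gas phase and the energies are given in electronic energy, unless something else is named; a barrier is counted from the separated molecules. The blind forecast that the trifluoromethyl member would have the lower barrier holds: the barrier in electronic energy above the separated molecules at ωB97M-V/def2-TZVP//B3LYP-D3(BJ)/def2-SVP in the gas phase for the methyl member, 32.9 kcal/mol, is higher than that for the trifluoromethyl member, 27.3 kcal/mol. On the size of the gap, the blind forecast of 5.0 kcal/mol for the gap by which the trifluoromethyl member would lie below the other, both barriers taken in electronic energy above the separated molecules at ωB97M-V/def2-TZVP//B3LYP-D3(BJ)/def2-SVP in the gas phase, came out 0.6 kcal/mol too small, which counts as a hit. From member to member, the barrier in electronic energy above the separated molecules at ωB97M-V/def2-TZVP//B3LYP-D3(BJ)/def2-SVP in the gas phase of the methyl member lies 5.6 kcal/mol above that of the trifluoromethyl member. Set beside that, the barrier in electronic energy above the separated molecules at B3LYP-D3(BJ)/def2-SVP in the gas phase for the trifluoromethyl member, 14.7 kcal/mol, is lower than that for the methyl member, 19.8 kcal/mol.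

Now step inside each transition state. By bond order is meant the Wiberg bond order in the IAO basis, by charge the IAO charge, at B3LYP-D3(BJ)/def2-SVP. The transition state is early in both members. The two members are about the same in the mean share of their change in bond order that the several forming and breaking bonds have made, the charge on H9, the charge on O10 and the charge on O5, all at the transition state. Spend your attention on what differs.

The varied group stands on C7, and O10 is bonded to C7. Which bond do you ask about next? O9-O10. O9-O10 is further along than C2-O9 at the transition state of the trifluoromethyl member, and at the transition state of the methyl member, O9-O10 and C2-O9 are about equally far along. What about C8-O9 and C2-O9? At the transition state of the trifluoromethyl member, C8-O9 is further along than C2-O9, and C2-O9 is further along than C8-O9 at the transition state of the methyl member. And the proton H9, on its way from O9 to O5? At the transition state of the trifluoromethyl member, H9-O5 and O9-H9 are about equally far along, and H9-O5 is further along than O9-H9 at the transition state of the methyl member.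

How evenly do the bonds change? The synchronicity at the transition state of the trifluoromethyl member, 0.65, is smaller than that at the transition state of the methyl member, 0.76. Where does each reaction end? The reaction energy in electronic energy between the separate, relaxed molecules of the two sides at ωB97M-V/def2-TZVP//B3LYP-D3(BJ)/def2-SVP in the gas phase for the methyl member, -46.4 kcal/mol, is higher than that for the trifluoromethyl member, -49.8 kcal/mol.

Now turn to the charges on O9 and the alkene carbons. The charge on O9 at the transition state of the trifluoromethyl member, -0.36 e, is more negative than that at the transition state of the methyl member, -0.33 e, and the charge on C8 at the transition state of the methyl member, -0.16 e, is more negative than that at the transition state of the trifluoromethyl member, -0.09 e. What sits on C2? The charge on C2 at the transition state of the trifluoromethyl member, -0.06 e, is more negative than that at the transition state of the methyl member, 0.02 e. Does the charge on C2 go along with the barrier here?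

In this pair the lower barrier in electronic energy above the separated molecules at ωB97M-V/def2-TZVP//B3LYP-D3(BJ)/def2-SVP in the gas phase goes with the more negative charge on C2 at the transition state.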